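Let us begin with what is on the board. The first molecule is `C/[C:1](c1c(F)c(F)c(F)c(F)c1F)=[S+:4]\[O-:3]`: C1 bears a methyl group and a pentafluorophenyl ring, and it is double-bonded to S4, which carries a positive formal charge and is joined to O3, which carries a negative one. The second is `C[C:8]#[C:5]Br`, an alkyne with a methyl group on C8 and a bromine on C5. The two alkyne carbons differ in what they carry, and we can lay this molecule across C1 and O3 in two ways.

One way goes `C/[C:1](c1c(F)c(F)c(F)c(F)c1F)=[S+:4]\[O-:3].C[C:8]#[C:5]Br>>C[C@@:1]1(c2c(F)c(F)c(F)c(F)c2F)[S:4][O:3][C:5](Br)=[C:8]1C`. We call this the bromo-bearing carbon at oxygen path: C1-C8 forms, O3-C5 forms, C1-S4 drops to a single bond, and C5-C8 drops to a double bond. The other way goes `C/[C:1](c1c(F)c(F)c(F)c(F)c1F)=[S+:4]\[O-:3].C[C:8]#[C:5]Br>>C[C@@:1]1(c2c(F)c(F)c(F)c(F)c2F)[S:4][O:3][C:8](C)=[C:5]1Br`. This one is the bromo-bearing carbon at carbon path: C1-C5 forms, O3-C8 forms, and again C1-S4 drops to a single bond and C5-C8 to a double bond. Each product is a ring of five atoms, made of C1, S4, O3 and the two former alkyne carbons. The two rings carry the same groups, and the bromine and the methyl group have traded places.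

What should we say from the drawings alone? The forecaster reasoned that the pentafluorophenyl ring would make C1 the electrophilic end and that O3 would be the nucleophilic end. The forecaster reasoned that the bromine would draw density from C5 through the sigma bonds and that its lone pairs would push density onto C8. C8 should then be the better partner for C1, and C5 should be the better partner for O3. The forecaster argued that a large bromine would sit poorly beside the substituted C1 and that the oxygen end would tolerate it. The forecaster judged that the other path would be a mismatch in both polarity and size. The forecaster expected that the bromo-bearing carbon at oxygen path would have the lower barrier, by a moderate margin.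

The level is ωB97M-V/def2-TZVP//B3LYP-D3(BJ)/def2-SVP in the gas phase and the energies are given in electronic energy, unless something else is named; a barrier is counted from the separated molecules. For the barriers of our two paths, the blind forecast that the bromo-bearing carbon at oxygen path would have the lower barrier does not hold: the barrier in electronic energy above the separated molecules at ωB97M-V/def2-TZVP//B3LYP-D3(BJ)/def2-SVP in the gas phase on the bromo-bearing carbon at oxygen path, 25.9 kcal/mol, is higher than that on the bromo-bearing carbon at carbon path, 21.8 kcal/mol. The blind forecast of 2.5 kcal/mol for the gap by which the bromo-bearing carbon at oxygen path would lie below the other, both barriers taken in electronic energy above the separated molecules at ωB97M-V/def2-TZVP//B3LYP-D3(BJ)/def2-SVP in the gas phase, came out 6.6 kcal/mol too large. Written as a gap on our board, the barrier in electronic energy above the separated molecules at ωB97M-V/def2-TZVP//B3LYP-D3(BJ)/def2-SVP in the gas phase of the bromo-bearing carbon at oxygen path lies 4.1 kcal/mol above that of the bromo-bearing carbon at carbon path. The bromo-bearing carbon at carbon path is favoured over the bromo-bearing carbon at oxygen path, of the paths computed.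

Now we walk up to each transition state. On both paths the reacting atoms form a ring of five atoms there. How far have the new bonds come? The bond orders are of Wiberg's kind, in the IAO basis, at B3LYP-D3(BJ)/def2-SVP. We take one path at a time. C1-C8 has made 30% of its change in bond order at the transition state of the bromo-bearing carbon at oxygen path, and O3-C5 has made 28% of its change in bond order. Turning to the other pair of new bonds, C1-C5 has made 30% of its change in bond order at the transition state of the bromo-bearing carbon at carbon path, and O3-C8 has made 26% of its change in bond order. The transition state is early in both paths. Setting the two saddle points side by side, the two paths are about the same in the mean share of their change in bond order that the two forming bonds have made and the synchronicity, all at the transition state.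

What about the two ring products? The reaction energy in electronic energy between the separate, relaxed molecules of the two sides at ωB97M-V/def2-TZVP//B3LYP-D3(BJ)/def2-SVP in the gas phase on the bromo-bearing carbon at carbon path, -53.6 kcal/mol, is lower than that on the bromo-bearing carbon at oxygen path, -49.4 kcal/mol. One more pair of barriers goes on the board: the barrier in electronic energy above the separated molecules at B3LYP-D3(BJ)/def2-SVP in the gas phase on the bromo-bearing carbon at oxygen path, 15.7 kcal/mol, is higher than that on the bromo-bearing carbon at carbon path, 11.8 kcal/mol.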